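Start with the groups as drawn: in `CC(=O)/[CH:4]=[CH:6]/[CH:7]=[CH2:3].CCOC[CH:9]=[O:5]>>CCOC[C@@H:9]1[CH2:3][CH:7]=[CH:6][C@@H:4](C(C)=O)[O:5]1`, C4 carries the acetyl group, C3 is a bare methylene end, and C9, the aldehyde carbon, carries the ethoxymethyl group. Two bonds form, C3-C9 and C4-O5, and the drawn product holds a ring of six atoms. C9-O5 drops to a single bond, C3-C7 and C6-C4 drop to single bonds, and C7-C6 rises to a double bond. The step drawn here, read from left to right, is a hetero-Diels-Alder reaction of a diene with a heterodienophile. The transition state in these notes is the exo, s-cis one: the reacting atoms form a ring of six atoms, and the oxygen of the non-reacting carbonyl group on C4 has the same side of its bond to C4 as the double bond C6-C4.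

The forecaster reasoned that the acetyl group on C4 would lower the diene's frontier orbitals and make it electron-poor. The aldehyde was thought to be an ordinary unactivated carbonyl. The forecaster expected a large orbital gap for this weakly matched pair. That gap should set the height of the barrier with no catalyst to help. For the energy of the whole step, the forecaster reasoned that two pi bonds would be traded for two sigma bonds. It reasoned that the lost carbonyl pi bond would be costly. It expected the product to give up the conjugation between the acetyl group and the remaining double bond. The forecaster expected less energy release than in an all-carbon case.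

Unless something else is named, barriers are counted from the separated molecules and given in electronic energy, in the gas phase, at ωB97M-V/def2-TZVP//B3LYP-D3(BJ)/def2-SVP. The calculation gives a barrier of 25.6 kcal/mol at ωB97M-V/def2-TZVP//B3LYP-D3(BJ)/def2-SVP in the gas phase, in electronic energy, above the separated molecules. The blind forecast of 28.0 kcal/mol for the barrier in electronic energy above the separated molecules at ωB97M-V/def2-TZVP//B3LYP-D3(BJ)/def2-SVP in the gas phase was 2.4 kcal/mol too high.

Now the level of theory. On the geometries optimised at B3LYP-D3(BJ)/def2-SVP, the saddle point's and those of the minima on both sides, the barrier in electronic energy above the separated molecules in the gas phase comes to 18.5 kcal/mol at B3LYP-D3(BJ)/def2-SVP, 28.1 kcal/mol at B3LYP/6-31G(d), 18.3 kcal/mol at B3LYP-D3(BJ)/6-31G(d), 20.9 kcal/mol at M06-2X/6-31G(d) and 25.6 kcal/mol at ωB97M-V/def2-TZVP. Each level can also be held against the one that made the geometries. In electronic energy in the gas phase, the change from B3LYP-D3(BJ)/def2-SVP to B3LYP/6-31G(d)//B3LYP-D3(BJ)/def2-SVP raises the barrier, counted from the separated molecules, by 9.6 kcal/mol. In the next pairing, in electronic energy in the gas phase, the change from B3LYP-D3(BJ)/def2-SVP to B3LYP-D3(BJ)/6-31G(d)//B3LYP-D3(BJ)/def2-SVP moves the barrier, counted from the separated molecules, by 0.2 kcal/mol: the two values count as about the same. For the third pairing, in electronic energy in the gas phase, the change from B3LYP-D3(BJ)/def2-SVP to M06-2X/6-31G(d)//B3LYP-D3(BJ)/def2-SVP raises the barrier, counted from the separated molecules, by 2.4 kcal/mol.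

Continuum media come last. Going from the gas phase to a conductor-like polarizable continuum model of acetonitrile at B3LYP-D3(BJ)/def2-SVP, in electronic energy, raises the barrier, counted from the separated molecules, by 2.4 kcal/mol, and going from the gas phase to the SMD (solvation model based on density) continuum model of acetonitrile at B3LYP-D3(BJ)/def2-SVP, in electronic energy, raises the barrier, counted from the separated molecules, by 2.1 kcal/mol. For the second solvent, going from the gas phase to a conductor-like polarizable continuum model of toluene at B3LYP-D3(BJ)/def2-SVP, in electronic energy, raises the barrier, counted from the separated molecules, by 1.4 kcal/mol, and going from the gas phase to the SMD (solvation model based on density) continuum model of toluene at B3LYP-D3(BJ)/def2-SVP, in electronic energy, raises the barrier, counted from the separated molecules, by 1.7 kcal/mol.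

Now where the step leads. The path has a reaction energy of -18.8 kcal/mol at B3LYP-D3(BJ)/def2-SVP in the gas phase, in electronic energy, between the minima at the two ends of the path. The step has a reaction energy of -22.8 kcal/mol at ωB97M-V/def2-TZVP//B3LYP-D3(BJ)/def2-SVP in the gas phase, in electronic energy, between the minima at the two ends of the path. The two sides have a reaction energy of -26.2 kcal/mol at ωB97M-V/def2-TZVP//B3LYP-D3(BJ)/def2-SVP in the gas phase, in electronic energy, between the separate, relaxed molecules of the two sides. The blind forecast of -15.0 kcal/mol for the reaction energy in electronic energy between the separate, relaxed molecules of the two sides at ωB97M-V/def2-TZVP//B3LYP-D3(BJ)/def2-SVP in the gas phase was 11.2 kcal/mol too high.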